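`Fc1cc(F)cc([CH2:9][OH:7])c1.C1CC1[CH:4]=[O:3]`

As drawn, C9 bears the hydroxyl oxygen O7, the hydrogen H9 and a phenyl ring with two fluorine atoms, while C4 bears the carbonyl oxygen O3 and a cyclopropyl ring. The reaction reads `Fc1cc(F)cc([CH2:9][OH:7])c1.C1CC1[CH:4]=[O:3]>>Fc1cc(F)cc([CH:9]=[O:7])c1.C1CC1[CH2:4][OH:3]`. As drawn, from left to right, this step is an uncatalysed transfer of two hydrogens from an alcohol to a carbonyl group. The alcohol `[OH:7][CH2:9]c1cc(F)cc(F)c1` becomes the aldehyde `[O:7]=[CH:9]c1cc(F)cc(F)c1`, and the aldehyde `[O:3]=[CH:4]C1CC1` becomes the alcohol `[OH:3][CH2:4]C1CC1`. Each hydrogen moves between like atoms: H9 passes from carbon to carbon and H7 from oxygen to oxygen. The bonds H9-C4 and H7-O3 form, and H9-C9 and O7-H7 break. C9-O7 rises to a double bond and C4-O3 drops to a single bond. Neither ring changes in the drawing.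

From the structures one would expect H9 and H7 to move in a single event with no intermediate, so the path should run in one stage. The forecaster reasoned that H7 would travel along a contact already present between O7 and O3, so H7-O3 should change before O7-H7. The forecaster judged the passage of H9 between two carbons to be the expensive part, with no metal or acid to polarise the carbonyl group, and that passage should fix the height of the barrier. It reasoned that the reaction should lie close to thermoneutral, so the transition state should sit near the middle of the path.

For all that comes next, here the level is B3LYP-D3(BJ)/def2-SVP in the gas phase, energies are told in electronic energy and a barrier is measured from the complex of the two partners, save where something else is named. The bond orders are of Wiberg's kind, in the IAO basis and the charges are IAO charges. In the calculation, the atoms to watch are H9 and H7: at 26% of the stretch of the path in which the bonds change, the electronic energy at B3LYP-D3(BJ)/def2-SVP in the gas phase is 21.7 kcal/mol above the complex of the two partners, with H9-C4 at 1.66 Å (bond order 0.13), H7-O3 at 1.45 Å (0.18), H9-C9 at 1.13 Å (0.80), O7-H7 at 0.99 Å (0.69).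

Where does the transition state lie? 47% of the stretch of the path in which the bonds change lies before the transition state. Taken bond by bond, at the transition state, H9-C4, H7-O3, H9-C9 and O7-H7 are about equally far along. Regarding its position, the blind forecast that the transition state would be central holds: at the transition state the four forming and breaking bonds stand, on average, at 50% of their change in bond order; under 40% counts as early and over 60% as late, so it is central; the per cent of the stretch measures something else, the place on the way.

Do H7-O3 and O7-H7 change one after the other? The blind forecast that H7-O3 would change before O7-H7 along the path stays open: the calculation does not settle it. For the two bonds at H7, H7-O3 is half changed at 46% of the stretch of the path in which the bonds change, and O7-H7 is half changed at 46% of that stretch. For the two bonds at H9, H9-C4 is half changed at 47% of that stretch, and H9-C9 is half changed at 46% of that stretch. The blind forecast that the path would run in one stage holds: along the path the bonds change in one stage.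

H9 and H7 are again the atoms to read: at 73% of the stretch of the path in which the bonds change, the electronic energy at B3LYP-D3(BJ)/def2-SVP in the gas phase is 21.6 kcal/mol above the complex of the two partners, with H9-C4 at 1.12 Å (bond order 0.82), H7-O3 at 0.99 Å (0.72), H9-C9 at 1.71 Å (0.11), O7-H7 at 1.51 Å (0.15). From the point at 73% of that stretch the energy has 15.4 kcal/mol yet to fall to the minimum at the product end of the path. The step as a whole has a reaction energy that comes to 6.2 kcal/mol in electronic energy between the minima at the two ends of the path at B3LYP-D3(BJ)/def2-SVP in the gas phase.

How high is the barrier? The calculation yields a barrier that comes to 38.5 kcal/mol in electronic energy above the complex of the two partners at ωB97M-V/def2-TZVP//B3LYP-D3(BJ)/def2-SVP in the gas phase. The path's own figure is a barrier that comes to 33.7 kcal/mol in electronic energy above the complex of the two partners at B3LYP-D3(BJ)/def2-SVP in the gas phase. The blind forecast of 36.0 kcal/mol for the barrier in electronic energy above the complex of the two partners at B3LYP-D3(BJ)/def2-SVP in the gas phase lies 2.3 kcal/mol over the calculated value.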